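Begin at the reactant end of the path, where every bond still stands as drawn. What is the molecule there, and what does it become? The step as drawn is `C1CC(C[CH2:4][N+:1]#[C-:5])C1>>C1CC(C[CH2:4][C:5]#[N:1])C1`. On the left stands `[C-]#[N+]CCC1CCC1`, on the right `N#CCCC1CCC1`. The step drawn here, read from left to right, is a rearrangement of an isocyanide to a nitrile.

What does the starting molecule consist of? It holds a ring of four carbon atoms. One carbon of that ring bears a chain of two methylene groups, and the chain ends in the isocyanide group.

Which atoms take part? There are three. C4 is the outer methylene carbon of the chain. N1 is the nitrogen bonded to C4, and it carries a positive formal charge. C5 is the terminal carbon, joined to N1 by a triple bond, and it carries a negative formal charge.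

Which bonds change? There are two, and each has C4 at one end. C4-N1 breaks. C4-C5 forms. In the drawing, then, C4 moves from the nitrogen of the group to its carbon, and the step shows no other bond forming or breaking.

What sits on the reacting atoms and beside them? C4 bears two hydrogens and one carbon neighbour, the inner methylene of the chain. That inner methylene links C4 to the ring, and the ring carbon that bears the chain stands two bonds from C4. N1 and C5 bear no further group: in the reactant N1 has two neighbours, C4 and C5, and C5 has N1 alone.

What is different at the product end? The ring and the two methylene groups are drawn as before. The carbon-nitrogen triple bond is also drawn triple on both sides, but its two atoms have changed places in the chain. C5 now has two neighbours, C4 and N1, and N1 is the terminal atom. Both formal charges are gone, and the chain ends in a cyano group.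

A bond's progress is the share made of its change in Wiberg bond order from end to end of the path; the energies, electronic, in the gas phase, at B3LYP-D3(BJ)/def2-SVP, count from the minimum at the reactant end of the path. The step has a barrier of 43.3 kcal/mol and a reaction energy of -20.0 kcal/mol. At the saddle point C4-C5 measures 1.82 Å (bond order 0.53) and C4-N1 measures 1.87 Å (bond order 0.44).

At the saddle point the two forming and breaking bonds have come 53% of their way on the mean; its class, 195 steps computed alike, has a median of 61%, with eight of ten from 53% to 62%: this step lies at the lower edge of that span, within a point of its end. Its class beside two others computed alike, in the order of their median reaction energies; each gives that median and the median of how far the bonds have come at the saddle points: a 1,3-dipolar cycloaddition of a sulfine (a thiocarbonyl oxide) to an alkyne, 405 steps: -57.5 kcal/mol, 30%; this step's class, 195 steps: -19.3 kcal/mol, 61%; a cheletropic loss of carbon monoxide from a cyclic ketone to a diene, 333 steps: +28.4 kcal/mol, 58%. On a next step of this step's class allow for 8 points to either side of the class's median: eight of ten or more of its steps lie within that. At the more reliable ωB97M-V/def2-TZVP the median reaction energy for the 1,3-dipolar cycloaddition of a sulfine to an alkyne would be about -50 kcal/mol in place of -57.5 kcal/mol.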